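`C[NH:8][CH2:1][C:2](C)(C)[C:9]#N`

Take nothing on trust and start with what is drawn. N8 carries a methyl group and a hydrogen, and it is bonded to the methylene carbon C1. Next to C1 stands C2, which bears two methyl groups and the cyano group, attached through its carbon C9. The reaction as drawn is `C[NH:8][CH2:1][C:2](C)(C)[C:9]#N>>C[C:2](C)=[CH2:1].C[NH:8][C:9]#N`. Read atom by atom, N8-C9 forms, C2-C9 breaks, C1-N8 breaks, and C2-C1 rises to a double bond. The cyano group moves from C2 to N8. At the transition state the reacting atoms N8, C1, C2 and C9 form a ring of four atoms.

One would expect a costly step, since the orbitals should align poorly around so tight a ring. The forecaster reasoned that the cyano group would be a poor migrator. It argued that the attack of the nitrogen lone pair on C9 and the stability of the products would pay back part of that cost. The forecaster expected N8-C9 to change before C1-N8. It reasoned that bonding between N8 and C9 would lower the energy before any bond had to break. The forecaster thought that N8 would stay partly bonded to C1 until the new fragment was nearly formed. It judged that the transition state would be central. It pictured a path in two stages, with formation and then cleavage.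

Now for the atoms themselves. What follows is electronic energy at B3LYP-D3(BJ)/def2-SVP in the gas phase wherever nothing else is named, with each barrier counted from the minimum at the reactant end of the path. Bond orders are Wiberg bond orders in the IAO basis.

Where do N8-C9, C2-C9 and C1-N8 stand at the opening point of the stretch? At 1% of the stretch of the path in which the bonds change the electronic energy at B3LYP-D3(BJ)/def2-SVP in the gas phase is 20.5 kcal/mol above the minimum at the reactant end of the path, with N8-C9 at 2.14 Å (bond order 0.11), C2-C9 at 1.49 Å (0.99), C1-N8 at 1.45 Å (1.01).

Where, then, does the transition state lie? The transition state lies at 60% of the stretch of the path in which the bonds change. What do the same three bonds look like there? At 60% of the stretch of the path in which the bonds change the electronic energy at B3LYP-D3(BJ)/def2-SVP in the gas phase is 72.0 kcal/mol above the minimum at the reactant end of the path, with N8-C9 at 1.48 Å (bond order 0.88), C2-C9 at 1.70 Å (0.65), C1-N8 at 2.12 Å (0.41). On its place along the path, the blind forecast that the transition state would be central holds: judged by how far the bond changes have come at the transition state, 57% on average (under 40% early, over 60% late), the transition state is central; the per cent of the stretch says where it lies on the way, which is another measure.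

How high is that saddle point? The calculation arrives at a barrier in electronic energy above the minimum at the reactant end of the path at ωB97M-V/def2-TZVP//B3LYP-D3(BJ)/def2-SVP in the gas phase that comes to 80.4 kcal/mol. Beside it stands a barrier in electronic energy above the minimum at the reactant end of the path at B3LYP-D3(BJ)/def2-SVP in the gas phase that comes to 72.0 kcal/mol. The blind forecast of 52.0 kcal/mol for the barrier in electronic energy above the minimum at the reactant end of the path at B3LYP-D3(BJ)/def2-SVP in the gas phase lies 20.0 kcal/mol under the calculated value.

Do N8-C9 and C2-C9 move in step? Along the path C2-C9 lags behind N8-C9. Concerning the sequence, the blind forecast that N8-C9 would change before C1-N8 along the path has the numbers leaning in its favour: they put N8-C9 ahead, though not by enough on every measure for a firm call. The forecast that the path would run in two stages does not hold: the path runs in one stage.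

What remains of C2-C9 and C1-N8 on the far side of the saddle? At 98% of the stretch of the path in which the bonds change the electronic energy at B3LYP-D3(BJ)/def2-SVP in the gas phase is 43.7 kcal/mol above the minimum at the reactant end of the path, with N8-C9 at 1.36 Å (bond order 1.12), C2-C9 at 2.32 Å (0.07), C1-N8 at 2.47 Å (0.03). At 98% of that stretch the path is not yet at its end: the energy there lies 30.3 kcal/mol above the minimum at the product end of the path. The calculation gives a reaction energy in electronic energy between the minima at the two ends of the path at B3LYP-D3(BJ)/def2-SVP in the gas phase that comes to 13.4 kcal/mol.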